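I start with what is drawn. The dipole is `CC[CH:5]=[N+:3]=[N-:4]`. An ethyl group sits on its carbon C5, and the chain runs on through N3 to the end nitrogen N4. The alkyne of the methyl member is `C[C:7]#[CH:8]`. It has a methyl group on C7 and a hydrogen on C8. The alkyne of the ethoxy member is `CCO[C:7]#[CH:8]`. It has an ethoxy group on C7, joined through its oxygen, and again a hydrogen on C8. That is the one change. The dipole stays the same in both members.

Now I write out the step for the methyl member: `CC[CH:5]=[N+:3]=[N-:4].C[C:7]#[CH:8]>>CC[C@@H:5]1[N:3]=[N:4][CH:8]=[C:7]1C`. Two bonds form, C5-C7 and N4-C8. C5-N3 drops to a single bond, and C7-C8 drops from a triple to a double bond. The product ring has five atoms: C5, N3, N4, C8 and C7. The ethoxy member draws the same way. I fix this much: the varied group sits on C7, an atom that gains a bond.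

I set down what a blind forecaster made of these structures. The forecaster reasoned that the diazo compound would be a nucleophilic dipole, with C5 attacking C7. It reasoned that a methyl group would be a weak donor and would make C7 a little less electrophilic. The forecaster expected the ethoxy oxygen to be a much stronger donor, pushing electron density onto C8 and leaving C7 partly positive. It argued that a nucleophilic C5 would want just that polarization. The forecaster concluded that the ethoxy member should have the lower barrier, and it guessed a gap between the two.

Unless something else is named, barriers are counted from the separated molecules and given in electronic energy, in the gas phase, at ωB97M-V/def2-TZVP//B3LYP-D3(BJ)/def2-SVP. The blind forecast that the ethoxy member would have the lower barrier holds: the barrier in electronic energy above the separated molecules at ωB97M-V/def2-TZVP//B3LYP-D3(BJ)/def2-SVP in the gas phase for the ethoxy member, 12.3 kcal/mol, is lower than that for the methyl member, 16.6 kcal/mol. On the size of the gap, the blind forecast of 2.0 kcal/mol for the gap by which the ethoxy member would lie below the other, both barriers taken in electronic energy above the separated molecules at ωB97M-V/def2-TZVP//B3LYP-D3(BJ)/def2-SVP in the gas phase, came out 2.3 kcal/mol too small. In the calculation, the barrier in electronic energy above the separated molecules at ωB97M-V/def2-TZVP//B3LYP-D3(BJ)/def2-SVP in the gas phase of the ethoxy member lies 4.3 kcal/mol below that of the methyl member. One more reading of the same two members comes next. The barrier in electronic energy above the separated molecules at B3LYP-D3(BJ)/def2-SVP in the gas phase for the methyl member, 13.4 kcal/mol, is higher than that for the ethoxy member, 9.3 kcal/mol.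

I have the barriers. Now I look inside each transition state. The charges are IAO charges and the bond orders are of Wiberg's kind, in the IAO basis, at B3LYP-D3(BJ)/def2-SVP. Where does each one stand on the path? The transition state is early in both members. How far have the two ring bonds come, and what do their end atoms C5 and N4 carry? The two members are about the same in the mean share of their change in bond order that the two forming bonds have made, the charge on C5 and the charge on N4, all at the transition state.

I move on to what differs. The varied group sits on C7. The next atom to ask about is C7. The charge on C7 at the transition state of the ethoxy member, 0.11 e, is more positive than that at the transition state of the methyl member, -0.05 e. Its partner in the alkyne is C8, the atom that takes N4. The charge on C8 at the transition state of the methyl member, -0.26 e, is more positive than that at the transition state of the ethoxy member, -0.37 e. How evenly do the two new bonds move? The synchronicity at the transition state of the ethoxy member, 0.79, is smaller than that at the transition state of the methyl member, 0.89. Where does each step end? The reaction energy in electronic energy between the separate, relaxed molecules of the two sides at ωB97M-V/def2-TZVP//B3LYP-D3(BJ)/def2-SVP in the gas phase for the ethoxy member, -68.9 kcal/mol, is lower than that for the methyl member, -58.1 kcal/mol.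

Which charge at the transition state goes with the barrier in this pair?

In this pair the lower barrier in electronic energy above the separated molecules at ωB97M-V/def2-TZVP//B3LYP-D3(BJ)/def2-SVP in the gas phase goes with the more negative charge on C8 at the transition state.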